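`[CoH:1]<-1(<-[C-]#[O+])(<-[P:2](C)(C)c2ccccc2)(<-[CH2:3]=[CH:4]1COC(c1c(N)c2cnn(c2nc1C)CC=C(C)C)=O)<-[C-]#[O+]`

The bonds that change in this step all lie at or next to one cobalt centre, Co1: `[CoH:1]<-1(<-[C-]#[O+])(<-[P:2](C)(C)c2ccccc2)(<-[CH2:3]=[CH:4]1COC(c1c(N)c2cnn(c2nc1C)CC=C(C)C)=O)<-[C-]#[O+]>>[Co:1]([C@@H:4]([CH3:3])COC(=O)c1c(C)nc2c(c1N)cnn2CC=C(C)C)(<-[P:2](c1ccccc1)(C)C)(<-[C-]#[O+])<-[C-]#[O+]`. C3-H1 forms, and Co1-H1 and Co1-C3 pass into an agostic contact. H1 sits directly on Co1, and the alkene C3-C4 is held side-on. C4 also carries the ester arm, a pyrazolopyridine carboxylate with amino and methyl groups on the ring and a prenyl group on a ring nitrogen. As drawn, the step is an insertion of an alkene into a cobalt-hydrogen bond that gives the branched alkyl. At the start Co1 bears dimethylphenylphosphine and two carbon monoxide ligands. In the end structure, C4 stays bonded to Co1 and to the ester arm, and C3 is a methyl group that holds the former H1. C4 is now a stereocentre, while both carbonyl ligands and the phosphine remain on Co1. The amino group and the prenyl group take no part in the change.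

Both energies and geometries stem from the neural network potential OrbMol v2; OrbMol v2 imitates ωB97M-V/def2-TZVPD, and a small network taught at that level on similar steps corrected energies and geometries alike. The drawing leaves several matters open. How does the alkene lie against the cobalt-hydrogen bond at the start? The alkene starts turned across the bond from Co1 to H1 and must line up on the way. Where does the phosphine stand relative to the moving hydrogen? On Co1, P2 starts opposite H1, and at the end it stands beside H1. What holds H1 and C3 after the transfer? The drawing omits it, but at the end H1 and C3 are still held by Co1, an agostic contact. Which spin state does the cobalt complex take? The complex was computed as a singlet at all three points. One arrangement of the ligands was computed, and no other reactive group of the molecule was tested.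

The shape at the three points follows from the distances around the metal. At the transition state Co1-H1 comes to 1.49 Å; it is 1.46 Å in the reactant form and 1.76 Å in the product form. C3-H1 moves from 1.65 Å at the saddle to 1.16 Å in the product form. Co1-C3 is 2.06 Å in the reactant form, 2.10 Å at the saddle point and 2.22 Å in the product form. In the reactant form C4-C3 is 1.40 Å, at the saddle point 1.41 Å, in the product form 1.50 Å. Co1-C4 is 2.05 Å in the transition state and 1.95 Å in the product form. Co1-P2 is 2.23 Å in the reactant form, 2.19 Å at the saddle and 2.19 Å in the product form. The geometry of the moving hydrogen completes the picture: the angle C4-Co1-H1 is 88° in the transition structure, and the angle Co1-H1-C3 is 84° at the saddle.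

The energies complete the walk through the step. Counting starts at the starting minimum, in gas-phase electronic energy. The step has an activation barrier of 9.0 kcal/mol. The barrier belongs to a single starting conformer. The step ends 1.4 kcal/mol above its start. Zero-point energy is not part of the electronic energies, while a hydrogen moves in this step. The drawing fixed which carbon ends on cobalt, and the calculation did not choose it.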